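`C/[CH:9]=[C:3](\N)[C:2](N)=[C:5](N)N`

Start with the groups on the reacting atoms. C9 carries a methyl group and one hydrogen, C3 and C2 one amino group each, and C5 two amino groups, so every carbon of the chain apart from C9 bears nitrogen. The step as drawn: `C/[CH:9]=[C:3](\N)[C:2](N)=[C:5](N)N>>C[C@@H:9]1[C:5](N)(N)[C:2](N)=[C:3]1N`. Reading across the arrow, C5-C9 forms and joins the two ends of the four-carbon chain. C2-C5 drops to a single bond, C3-C9 drops to a single bond, and C2-C3 rises to a double bond. The drawn product is a four-membered carbon ring: C5 is a saturated ring carbon holding both its amino groups, C9 is a ring carbon holding the methyl group and a hydrogen, and the ring double bond joins C2 and C3, each with its amino group.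

At the saddle point the reacting atoms form a ring of four atoms. That saddle point and the minima on both sides were optimised at B3LYP-D3(BJ)/def2-SVP, gas phase; every other level in these notes is a single point on those same geometries.

Open questions for later me: how high is the barrier of this closure, how far does that number differ from level to level, what does the dispersion term do to it, and what is the reaction energy at each level? The level is B3LYP-D3(BJ)/def2-SVP in the gas phase and the energies are given in electronic energy, unless something else is named; a barrier is counted from the minimum at the reactant end of the path.

Begin with the level of the geometries. Ring closure here comes with a barrier of 37.4 kcal/mol in electronic energy above the minimum at the reactant end of the path at B3LYP-D3(BJ)/def2-SVP in the gas phase. The same path carries a 14.2 kcal/mol reaction energy in electronic energy between the minima at the two ends of the path at B3LYP-D3(BJ)/def2-SVP in the gas phase.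

Next, the same basis set with the dispersion term left off. The closure now comes with a barrier of 38.0 kcal/mol in electronic energy above the minimum at the reactant end of the path at B3LYP/def2-SVP//B3LYP-D3(BJ)/def2-SVP in the gas phase. For the two ends of the path there is a 14.6 kcal/mol reaction energy in electronic energy between the minima at the two ends of the path at B3LYP/def2-SVP//B3LYP-D3(BJ)/def2-SVP in the gas phase. On the dispersion question, at B3LYP-D3(BJ)/def2-SVP, in electronic energy, the D3(BJ) dispersion term moves the barrier, counted from the minimum at the reactant end of the path, by 0.7 kcal/mol, which counts as about the same.

The last two levels on my list share a basis set, a different one from the levels above. Take M06-2X/def2-TZVP next. The closure has a barrier of 40.0 kcal/mol in electronic energy above the minimum at the reactant end of the path at M06-2X/def2-TZVP//B3LYP-D3(BJ)/def2-SVP in the gas phase. The path carries an 11.4 kcal/mol reaction energy in electronic energy between the minima at the two ends of the path at M06-2X/def2-TZVP//B3LYP-D3(BJ)/def2-SVP in the gas phase. Against the level of the geometries, in electronic energy in the gas phase, the change from B3LYP-D3(BJ)/def2-SVP to M06-2X/def2-TZVP//B3LYP-D3(BJ)/def2-SVP raises the barrier, counted from the minimum at the reactant end of the path, by 2.6 kcal/mol.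

That leaves one level. The closure has a barrier of 38.8 kcal/mol in electronic energy above the minimum at the reactant end of the path at ωB97M-V/def2-TZVP//B3LYP-D3(BJ)/def2-SVP in the gas phase. The path carries a 9.6 kcal/mol reaction energy in electronic energy between the minima at the two ends of the path at ωB97M-V/def2-TZVP//B3LYP-D3(BJ)/def2-SVP in the gas phase. Against the level of the geometries, in electronic energy in the gas phase, the change from B3LYP-D3(BJ)/def2-SVP to ωB97M-V/def2-TZVP//B3LYP-D3(BJ)/def2-SVP raises the barrier, counted from the minimum at the reactant end of the path, by 1.4 kcal/mol.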